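In `CC(=O)OC[S@:3]([CH2:8][CH:5]=[CH2:4])=[N:6]C(C)=O>>CC(=O)OC[S:3][N:6](C(C)=O)[CH2:4][CH:5]=[CH2:8]`, the bond C4-N6 has to be made and the bond C8-S3 has to be broken. Read the two sides atom by atom. On the left, the allyl group hangs on sulfur through C8, and C4 is the methylene end of the alkene. On the right, that same C4 carries the nitrogen, and C8 has become the methylene end. The three-carbon chain now hangs from its other end, and from a different atom. C4-C5 and S3-N6 each drop to a single bond, and C5-C8 rises to a double bond. The acetoxymethyl group stays on sulfur, the acetyl group stays on nitrogen, and sulfur and nitrogen are bonded to each other on both sides.

The step drawn here, read from left to right, is a [2,3] rearrangement of an allyl sulfilimine to an N-allyl sulfenamide.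

Anyone planning around a step like this wants two things from a calculation. How high is the barrier? And how far does that number differ from one level of theory to the next?

The saddle point and the minima on both sides were optimised at B3LYP-D3(BJ)/def2-SVP, and each of the other levels here is a single point on that set of geometries. What follows is electronic energy at B3LYP-D3(BJ)/def2-SVP in the gas phase wherever nothing else is named, with each barrier counted from the reactant at its lowest located minimum.

For the step as drawn, the calculation finds a 13.1 kcal/mol barrier in electronic energy above the reactant at its lowest located minimum at B3LYP-D3(BJ)/def2-SVP in the gas phase. Next in the set comes a 14.3 kcal/mol barrier in electronic energy above the reactant at its lowest located minimum at B3LYP/def2-SVP//B3LYP-D3(BJ)/def2-SVP in the gas phase. The remaining level gives a 16.2 kcal/mol barrier in electronic energy above the reactant at its lowest located minimum at PBE0-D3(BJ)/def2-SVP//B3LYP-D3(BJ)/def2-SVP in the gas phase.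

Now the two ends of the path. What separates the sulfur compound on the left from the nitrogen compound on the right? The starting figure is a -31.1 kcal/mol reaction energy in electronic energy between the separate, relaxed molecules of the two sides at B3LYP-D3(BJ)/def2-SVP in the gas phase. Beside it stands a -29.7 kcal/mol reaction energy in electronic energy between the separate, relaxed molecules of the two sides at B3LYP/def2-SVP//B3LYP-D3(BJ)/def2-SVP in the gas phase. The set closes with a -30.6 kcal/mol reaction energy in electronic energy between the separate, relaxed molecules of the two sides at PBE0-D3(BJ)/def2-SVP//B3LYP-D3(BJ)/def2-SVP in the gas phase.

How large are the differences in the barrier, measured against the level that found the geometry? Start with the dispersion term alone. At B3LYP-D3(BJ)/def2-SVP, in electronic energy, the D3(BJ) dispersion term lowers the barrier, counted from the reactant at its lowest located minimum, by 1.2 kcal/mol. As for the remaining level, going from B3LYP-D3(BJ)/def2-SVP to PBE0-D3(BJ)/def2-SVP//B3LYP-D3(BJ)/def2-SVP, in electronic energy in the gas phase, raises the barrier, counted from the reactant at its lowest located minimum, by 3.1 kcal/mol. Outside that comparison, ωB97M-V/def2-TZVP, which benchmarks usually find more accurate, gives this step a barrier of 22.4 kcal/mol and a reaction energy of -24.9 kcal/mol on the same geometries.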